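In `C[C:5]1=[C:7](c2cccnc2)[N:4](C)[C:2](=[O:9])[C:3]1=O>>C[C:5](/[C:7](c1cccnc1)=[N:4]/C)=[C:3]=O.[C-:2]#[O+:9]`, two bonds have to break, N4-C2 and C2-C3, and no pair of atoms that stood apart has to be joined. The step drawn here, read from left to right, is a loss of carbon monoxide from a pyrrole-2,3-dione to an imidoylketene.

What does the starting molecule look like? The reactant `C[C:5]1=[C:7](c2cccnc2)[N:4](C)[C:2](=[O:9])[C:3]1=O` is a five-membered ring of C2, C3, C5, C7 and N4. N4 carries a methyl group and is bonded to C2 and C7. C2 carries the carbonyl oxygen O9, C3 carries a second carbonyl oxygen, and C2-C3 joins these two carbonyl carbons directly. C5 carries a methyl group and C7 a pyridyl group, and these two carbons share the double bond of the ring, C5-C7.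

Which atoms leave? C2 and O9 leave as carbon monoxide, `[C-:2]#[O+:9]`. C2 has lost both of its ring neighbours, N4 and C3, and C2-O9 is now the triple bond of that small molecule.

What is new in the open chain `C/[N:4]=[C:7](/[C:5](C)=[C:3]=O)c1cccnc1`? The ring is gone. N4-C7 rises to a double bond, which makes an imine of that end of the chain. C5-C7 drops to a single bond. C3-C5 rises to a double bond, and C3 now bears two double bonds, one to C5 and one to its oxygen: this is the ketene end.

One level throughout, B3LYP-D3(BJ)/def2-SVP, gas phase, geometries and harmonic frequencies included; in this class one molecule passes through the saddle point; each barrier is taken from the reactant at its lowest located minimum. Zero-point energy is what a molecule's vibrations keep at absolute zero; a barrier takes in its change from starting point to saddle point. -3.5 kcal/mol: that is the correction of this step, whose barrier is 50.4 kcal/mol in electronic energy and 46.9 kcal/mol with zero-point energy. 220 of this class's steps give a median correction of -3.5 kcal/mol; their middle four fifths span -3.7 kcal/mol to -3.2 kcal/mol; the step told here lies inside that range. With only the electronic barrier of a further step in hand: take off 3.5 kcal/mol, keep 0.3 kcal/mol as margin; at least four of five counted steps lay inside. On this step the rule predicts 46.9 kcal/mol, the calculation finds 46.9 kcal/mol, 0.0 kcal/mol away, inside the margin.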